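`CC(C)(C)[C:8]1=[CH:9][C@H:3]2[N:1]=[N:7][C@:10]1(C)[N:5]=[N:2]2`

A methyl group sits on the bridgehead carbon C10 and a tert-butyl group on its ring neighbour C8, while the other bridgehead, C3, bears a hydrogen, as does its neighbour C9; the reaction as drawn is `CC(C)(C)[C:8]1=[CH:9][C@H:3]2[N:1]=[N:7][C@:10]1(C)[N:5]=[N:2]2>>CC(C)(C)[c:8]1[c:10](C)[n:7][n:1][cH:3][cH:9]1.[N:2]#[N:5]`. The step drawn here, read from left to right, is a retro-Diels-Alder loss of dinitrogen from the bicyclic adduct of an azine and an alkyne. The reactant is a bicycle in which three two-atom bridges join the bridgeheads C3 and C10. One bridge runs through C9 and C8, a second through N1 and N7, and the third through N2 and N5, and each of the three is drawn with a double bond between its two atoms. The product side holds two molecules. One is dinitrogen, made up of N2 and N5. The other is a six-membered ring of four carbons and two adjacent nitrogens, with the methyl and tert-butyl groups on neighbouring carbons. Two bonds break, C10-N5 and N2-C3, and no new bond joins atoms that were unbonded in the reactant. N5-N2 rises to a triple bond. In the ring of the product, C10-N7, C10-C8, C3-N1 and C3-C9 gain double-bond character. C10 now has the methyl carbon, C8 and N7 as its three neighbours, and C3 has its hydrogen, C9 and N1. Electronic energies in the gas phase are used throughout; by reaction energy is meant the difference between the separate, relaxed molecules of the two sides; one set of geometries, optimised at B3LYP-D3(BJ)/def2-SVP, serves both levels. This step's reaction energy is -63.0 kcal/mol at B3LYP/def2-SVP and -57.8 kcal/mol at B3LYP-D3(BJ)/def2-SVP: a shift of +5.2 kcal/mol. Over 44 counted steps of this class, the same change of level shifts the reaction energy by +5.1 kcal/mol in the median, by +5.0 kcal/mol to +5.3 kcal/mol in eight of ten; this step is among those counted and lies inside that span. With a further step of this class in hand, its reaction energy at B3LYP/def2-SVP plus 5.1 kcal/mol stands for the one at B3LYP-D3(BJ)/def2-SVP, allowing 0.2 kcal/mol, that span's farthest reach from its median; that margin is on the change of level alone. On this step: -63.0 kcal/mol plus 5.1 kcal/mol gives -57.9 kcal/mol; at B3LYP-D3(BJ)/def2-SVP the calculation gives -57.8 kcal/mol, 0.1 kcal/mol away, inside the margin.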